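`[H]/N=C([N:3]=C)\[C:2](C)=[CH:5]/C`

The bonds to be made and changed carry the labels C5-N3 and C2-C5 in the reaction `[H]/N=C([N:3]=C)\[C:2](C)=[CH:5]/C>>[H]/N=C1/[N+:3](=C)[C@@H:5](C)[C-:2]1C`. A carbon-nitrogen bond forms and a carbon-carbon double bond becomes a single bond: this step and the other members of its class, steps that start from one molecule, taken from a public data set and computed anew, share this pattern of bonds. The sorting looks at the changing bonds and at which of them share an atom, at nothing beyond in the molecule; the members hold up to 10 non-hydrogen atoms. The reactant `[H]/N=C([N:3]=C)\[C:2](C)=[CH:5]/C` is a single open-chain molecule of eight non-hydrogen atoms, with no ring and no formal charge as drawn. At its centre stands an unlabelled carbon with three bonds to neighbouring heavy atoms: a double bond to a nitrogen that bears a hydrogen, a single bond to N3 and a single bond to C2. N3 has one further neighbour, a methylene end, to which it is double-bonded. C2 carries a methyl group and is double-bonded to C5, and C5 carries one hydrogen and a methyl group. N3 and C5 stand at the two ends of the chain that passes through the unlabelled carbon and C2. C5-N3 forms and joins those two ends, and C2-C5 drops to a single bond. The product `[H]/N=C1\[C-:2](C)[C@H:5](C)[N+:3]1=C` holds a four-membered ring. Its ring atoms are N3, C5, C2 and the unlabelled carbon. N3 now has three heavy neighbours and bears a formal positive charge. C2 bears a formal negative charge beside its methyl group. C5 is a drawn stereocentre with its hydrogen and its methyl group. Measured from the minimum at the reactant end of the path, the two barriers share one level, B3LYP-D3(BJ)/def2-SVP, which also gave geometries and harmonic frequencies; the gas counts as ideal, 1 atm, 298.15 K; in this class one molecule passes through the saddle point. From electronic to Gibbs free energy a barrier adds three changes: zero-point energy, thermal enthalpy, and entropy times minus the temperature. In free energy the barrier of this step reads 48.5 kcal/mol, in electronic energy 49.1 kcal/mol: they differ by the correction, -0.6 kcal/mol. Four in five of 77 counted steps of the class show a correction from -2.6 kcal/mol to 0.0 kcal/mol, median -1.3 kcal/mol; this step's correction lies inside that range. With 1.3 kcal/mol taken off, the electronic barrier met the barrier in free energy within 1.3 kcal/mol in at least four of five counted steps; the same serves for a further step of the class. Here: 47.8 kcal/mol with the median correction, 48.5 kcal/mol by the calculation: 0.7 kcal/mol apart, inside the margin.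

How often such an estimate holds was counted on some computed cases of the class; for further cases it may hold less often.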